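Let us start at the reactant end of the path, where every bond still stands as drawn. You have two molecules. One is the alkene `C[CH:4]=[CH2:5]`, whose double bond joins C4, the carbon with the methyl group, to the methylene end C5. The other is `C=[N:1][CH:3](ON)[OH:8]`. Look at its central carbon, C3: it carries the imine nitrogen N1, the hydroxyl oxygen O8 with its hydrogen H8, and an aminooxy group.

What has to happen to reach `C=[N:1][CH:4](C)[CH3:5]` and `NO[CH:3]=[O:8]`? Read it off the products. The hydrogen H8 ends up on C5, so C5-H8 forms and H8-O8 breaks. The nitrogen ends up on the alkene carbon, so C4-N1 forms and N1-C3 breaks. What remains of the alkene is C4-C5, which drops to a single bond, and C3-O8 rises to a double bond in the formate fragment. Now count the atoms that take part: N1, C3, O8, H8, C5, C4, and back to N1. At the transition state the reacting atoms form a ring of six atoms.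

That leaves you with three questions. Where on the path does the transition state lie? How high is it? And do the four bonds that form and break change as one group or in a sequence?

Two conventions are needed on the way. On the energies, energies are given in electronic energy at B3LYP-D3(BJ)/def2-SVP in the gas phase, unless something else is named, and a barrier is counted from the complex of the two partners. On the bonds, the bond orders are of Wiberg's kind, in the IAO basis.

Now walk along the path. Where is the top? In the calculation the transition state lies at 26% of the stretch of the path in which the bonds change. A point of the path lies close by, and there you look at the hydrogen between its two partners and at the nitrogen between its two carbons: at 25% of the stretch of the path in which the bonds change the electronic energy at B3LYP-D3(BJ)/def2-SVP in the gas phase is 38.6 kcal/mol above the complex of the two partners, with C5-H8 at 1.37 Å (bond order 0.42), C4-N1 at 2.01 Å (0.39), H8-O8 at 1.24 Å (0.43), N1-C3 at 1.52 Å (0.85).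

How high is the saddle point itself? The path's own level gives a barrier in electronic energy above the complex of the two partners at B3LYP-D3(BJ)/def2-SVP in the gas phase that comes to 38.9 kcal/mol. A single-point energy on the same geometry yields a barrier in electronic energy above the complex of the two partners at ωB97M-V/def2-TZVP//B3LYP-D3(BJ)/def2-SVP in the gas phase that comes to 45.2 kcal/mol.

Now the question of sequence. Take the nitrogen, which has one bond to give up and one to take on. Which of the two moves when? Computed bond orders say that along the path N1-C3 lags behind C4-N1. And the hydrogen transfer against that same breaking bond? Here along the path H8-O8 changes before N1-C3, and along the path C5-H8 changes before N1-C3.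

What is there still to look at? Go to the product end and check the distance between N1 and C3, and between H8 and the oxygen it came from, to see where the two fragments stand with respect to each other: at 100% of the stretch of the path in which the bonds change the electronic energy at B3LYP-D3(BJ)/def2-SVP in the gas phase is 9.5 kcal/mol below the complex of the two partners, with C5-H8 at 1.09 Å (bond order 0.93), C4-N1 at 1.46 Å (0.98), H8-O8 at 2.03 Å (0.02), N1-C3 at 2.22 Å (0.14).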